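Which bonds change in the step `C[C:7](C)=[C:5]=O.COC(=O)OC[CH:9]=[O:4]>>COC(=O)OC[C@H:9]1[C:7](C)(C)[C:5](=O)[O:4]1`, what does each reacting atom carry, and what do its computed barriers say for a next step of the same class?

Two bonds have to be made, C7-C9 and C5-O4, and two double bonds become single bonds, C7-C5 and C9-O4; no bond is broken outright. The step drawn here, read from left to right, is a [2+2] cycloaddition of a ketene with a carbonyl compound to a beta-lactone.

The ketene is dimethylketene, `C[C:7](C)=[C:5]=O`. C7 is its terminal carbon and carries two methyl groups. C5 is its central carbon, double-bonded to C7 and also double-bonded to an unlabelled oxygen atom. The carbonyl compound is an aldehyde, `COC(=O)OC[CH:9]=[O:4]`. C9 is the aldehyde carbon, and it bears one hydrogen and a methylene group. That methylene group is bonded to an oxygen of a methyl carbonate group, and no bond of the carbonate group changes in this step. O4 is the aldehyde oxygen, double-bonded to C9 and bearing nothing else.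

The product is `COC(=O)OC[C@@H:9]1[O:4][C:5](=O)[C:7]1(C)C`. New in it is a four-membered ring of C5, C7, C9 and O4, closed by the two new bonds. C7 now bears its two methyl groups and is bonded to both C5 and C9. C5 keeps its unlabelled oxygen as a carbonyl group and now has O4 as a neighbour. C9 keeps its hydrogen and the methylene group and is a stereocentre as drawn. O4 is the ring oxygen.

Electronic energies in the gas phase, barriers from the separated molecules; both levels on geometries from B3LYP-D3(BJ)/def2-SVP. From B3LYP-D3(BJ)/def2-SVP to ωB97M-V/def2-TZVP this step's barrier goes from 19.5 kcal/mol to 23.1 kcal/mol: by +3.6 kcal/mol. Over 357 steps of the class, computed alike, that change has a median of +4.8 kcal/mol; its middle eight tenths run from +3.5 kcal/mol to +6.6 kcal/mol: this step lies inside that span. The barrier at B3LYP-D3(BJ)/def2-SVP with the class's median added came within 1.8 kcal/mol of the barrier at ωB97M-V/def2-TZVP in eight of ten or more of these steps: allow for as much on a next step of the class. For this step too the sum came within the allowance: 24.3 kcal/mol, 1.2 kcal/mol from its barrier at ωB97M-V/def2-TZVP.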